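Begin with the azomethine ylide as drawn, `[CH2-:1]/[N+:2](C)=[CH:3]\[C:9](C)=[O:4]`. Its carbon C3 is bonded to N2 and carries an acetyl group, while C1 is a methylene carbon with the formal negative charge, and N2 has the formal positive charge and a methyl group. The alkyne is `[CH:8]#[C:10]CC(F)(F)F` in the trifluoromethyl member and `[CH:8]#[C:10]COC(F)(F)F` in the trifluoromethoxy member. Its terminal carbon C8 bears hydrogen, and its internal carbon C10 bears a methylene. The reaction of the trifluoromethyl member is drawn as `C/[N+:2]([CH2-:1])=[CH:3]/[C:9](C)=O.FC(F)(F)C[C:10]#[CH:8]>>C[N:2]1[CH2:1][CH:8]=[C:10](CC(F)(F)F)[C@@H:3]1[C:9](C)=O`. Two bonds form, C3-C10 and C1-C8.

The change sits on the methylene, one atom beyond C10: a trifluoromethyl group in one member, a trifluoromethoxy group in the other. That group stands on no atom that gains a bond.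

What should this change do to the barrier? The forecaster reasoned that neither group would reach the forming bonds except by induction through the methylene. It judged that both groups would pull on the triple bond to nearly the same degree. It expected the methylene to let either group rotate out of the way. The two barriers should then be nearly identical, with no reliable direction to the difference.

Unless the sentence names something else, read every energy as electronic energy at ωB97M-V/def2-TZVP on geometries from B3LYP-D3(BJ)/def2-SVP in the gas phase and every barrier as measured from the separated molecules. The blind forecast that the two barriers would come out about the same does not hold: the barrier in electronic energy above the separated molecules at ωB97M-V/def2-TZVP//B3LYP-D3(BJ)/def2-SVP in the gas phase for the trifluoromethyl member, 5.1 kcal/mol, is higher than that for the trifluoromethoxy member, 3.2 kcal/mol. On the size of the gap, the blind forecast of 0.4 kcal/mol for the gap between the two barriers in electronic energy above the separated molecules at ωB97M-V/def2-TZVP//B3LYP-D3(BJ)/def2-SVP in the gas phase came out 1.5 kcal/mol too small. Going from the trifluoromethyl group to the trifluoromethoxy group, the barrier in electronic energy above the separated molecules at ωB97M-V/def2-TZVP//B3LYP-D3(BJ)/def2-SVP in the gas phase of the trifluoromethoxy member lies 1.9 kcal/mol below that of the trifluoromethyl member.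

What do the two transition states look like? The bonds to ask about are the two that form: C3-C10, at the carbon that carries the changed tail, and C1-C8, at the terminal carbon. By bond order is meant the Wiberg bond order in the IAO basis, at B3LYP-D3(BJ)/def2-SVP. The two members are about the same in the mean share of their change in bond order that the two forming bonds have made, the share of its change in bond order that C3-C10 has made, the share of its change in bond order that C1-C8 has made and the synchronicity, all at the transition state. Along the path, the transition state is early in both members.

Where does each path end? The drawn products are `C[C:9](=O)[C@H:3]1[C:10](CC(F)(F)F)=[CH:8][CH2:1][N:2]1C` and `C[C:9](=[O:4])[C@@H:3]1[C:10](COC(F)(F)F)=[CH:8][CH2:1][N:2]1C`, each with a five-membered ring. Its atoms are N2, C1, C8, C10 and C3, and the triple bond C10-C8 stands there as a double bond and the double bond N2-C3 as a single bond. In the calculation, the reaction energy in electronic energy between the separate, relaxed molecules of the two sides at ωB97M-V/def2-TZVP//B3LYP-D3(BJ)/def2-SVP in the gas phase for the trifluoromethyl member, -73.6 kcal/mol, is higher than that for the trifluoromethoxy member, -75.2 kcal/mol.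

And the pair of barriers from the method behind the geometries? Here the computed result is that the barrier in electronic energy above the separated molecules at B3LYP-D3(BJ)/def2-SVP in the gas phase for the trifluoromethyl member, 0.3 kcal/mol, and that for the trifluoromethoxy member, -0.4 kcal/mol, are about the same.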